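I start with what is drawn. One partner is `CO[c:2]1[cH:8][cH:1]o[cH:9]1`, a five-membered ring with one ring oxygen. C2 carries a methoxy group. C9 sits between C2 and the ring oxygen. C1 sits on the other side of that oxygen, next to C8. The other partner is `C1CC1[CH:4]=[O:3]`. Its aldehyde carbon C4 bears a cyclopropyl ring and is doubly bonded to O3.

Now the product, `CO[C:2]1=[CH:8][C@H:1]2O[C@@H:9]1[O:3][C@@H:4]2C1CC1`. I go through it bond by bond. C1-C4 forms. C9-O3 forms. C8-C2 rises to a double bond. C4-O3 drops to a single bond. The ring oxygen now bridges C1 and C9. The methoxy group ends up on the remaining double bond, and the cyclopropyl ring stays on C4. At the saddle point the reacting atoms form a ring of six atoms, and the approach is exo.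

That settles what happens. Next question: how high is the barrier? And a second one right behind it: counted from where, and by which method? I fix a convention before any number: unless something else is named, an energy here is an electronic energy at ωB97M-V/def2-TZVP on geometries from B3LYP-D3(BJ)/def2-SVP in the gas phase, and a barrier is counted from the separated molecules.

With that convention in place, the calculation gives a barrier in electronic energy above the separated molecules at ωB97M-V/def2-TZVP//B3LYP-D3(BJ)/def2-SVP in the gas phase that comes to 28.0 kcal/mol.

Now the starting point. There are two reacting molecules here. What does the climb look like once the two have met? From that zero I get a barrier in electronic energy above the complex of the two partners at ωB97M-V/def2-TZVP//B3LYP-D3(BJ)/def2-SVP in the gas phase that comes to 33.7 kcal/mol. Same saddle point, another zero, another number. How far apart do the two zeros lie at the level of the geometry itself? There, counted from the complex of the two partners the barrier in electronic energy at B3LYP-D3(BJ)/def2-SVP in the gas phase is 7.4 kcal/mol higher than counted from the separated molecules. The depth of the complex is no sharp number here: in a double-zeta basis close partners borrow each other's basis functions, and that lowers both the complex and the transition state by a few kcal/mol against the separated molecules.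

Now the method. I keep the geometries and change only the level. Side by side, the barrier in electronic energy above the separated molecules in the gas phase, always with the saddle point and the minima on both sides as optimised at B3LYP-D3(BJ)/def2-SVP, comes to 26.9 kcal/mol at B3LYP-D3(BJ)/def2-SVP, 24.7 kcal/mol at PBE0-D3(BJ)/def2-TZVP, 27.9 kcal/mol at ωB97X-D/def2-SVP, 30.3 kcal/mol at ωB97X-D/def2-TZVP and 28.0 kcal/mol at ωB97M-V/def2-TZVP.

I take the shifts against the geometry's own level one at a time. To begin, in electronic energy in the gas phase, the change from B3LYP-D3(BJ)/def2-SVP to PBE0-D3(BJ)/def2-TZVP//B3LYP-D3(BJ)/def2-SVP lowers the barrier, counted from the separated molecules, by 2.1 kcal/mol. Next, in electronic energy in the gas phase, the change from B3LYP-D3(BJ)/def2-SVP to ωB97X-D/def2-SVP//B3LYP-D3(BJ)/def2-SVP raises the barrier, counted from the separated molecules, by 1.1 kcal/mol. And finally, in electronic energy in the gas phase, the change from B3LYP-D3(BJ)/def2-SVP to ωB97X-D/def2-TZVP//B3LYP-D3(BJ)/def2-SVP raises the barrier, counted from the separated molecules, by 3.5 kcal/mol.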